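`[Pd+:3]([c:2]1c(ccc(OC2CCN(CC3CCNCC3)CC2)c1)CO)(<-[P:6](C(C)(C)C)(C(C)(C)C)C(C)(C)C)<-[OH:4][B-:1]1([c:5]2ccc(F)cc2)OCCO1`

Both sides of this step keep the same frame: a benzene ring with a hydroxymethyl group beside C2 and, para to that group, an ether oxygen leading to a piperidine ring. The nitrogen of that ring carries a methylene link to another piperidine ring, whose own nitrogen holds a hydrogen. O4, a hydroxy oxygen, also sits on both Pd3 and B1 on each side, and B1 keeps its ring of oxygens and an ethane bridge.

Here is the step: `[Pd+:3]([c:2]1c(ccc(OC2CCN(CC3CCNCC3)CC2)c1)CO)(<-[P:6](C(C)(C)C)(C(C)(C)C)C(C)(C)C)<-[OH:4][B-:1]1([c:5]2ccc(F)cc2)OCCO1>>[Pd:3]([c:5]1ccc(F)cc1)([c:2]1cc(ccc1CO)OC1CCN(CC2CCNCC2)CC1)(<-[OH:4][B:1]1OCCO1)<-[P:6](C(C)(C)C)(C(C)(C)C)C(C)(C)C`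

The neural network potential OrbMol v2 gave both energies and geometries.

Reading the left side, Pd3 holds C2 and O4, while B1 holds O4, its ring oxygens and C5 of a para-fluorophenyl group. Pd3 carries tri-tert-butylphosphine through P6. At the start C5 is bound to B1 and already reaches the fourth site on Pd3. The para-fluorophenyl group is the traveller.

The step is an aryl transfer from boron to palladium (a transmetalation).

The bond Pd3-C5 is completed, and C5-B1 is lost. The drawing leaves some questions open. How far has C5 travelled at the saddle point? Does O4 stay on both Pd3 and B1? How does the phosphorus respond? How are the groups on Pd3 arranged?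

The potential approximates ωB97M-V in def2-TZVPD.

First, the travelling carbon. Pd3-C5 runs from 2.38 Å at the start to 2.15 Å at the saddle and to 2.03 Å at the end. C5-B1 runs from 1.64 Å at the start to 1.95 Å at the transition state. At the start the angle Pd3-C5-B1 is 82°, at the saddle point 75°. Next, the oxygen bridge. At the start Pd3-O4 is 2.18 Å, at the saddle point 2.24 Å, and B1-O4 passes from 1.55 Å through 1.46 Å at the transition state to 1.38 Å. The total of the angles between the oxygens at B1 moves from 325° through 340° at the saddle to 360°. At the start Pd3-P6 is 2.36 Å, at the transition state 2.41 Å, at the end 2.50 Å. At the saddle point the four atoms on Pd3 pair off, C5 across from P6 and O4 across from C2.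

The zero is the starting minimum, with gas-phase electronic energy.

The path crosses a 7.6 kcal/mol barrier.

The path was traced from a single starting conformer.

The end lies 4.6 kcal/mol below the start, which leaves 12.2 kcal/mol for the reverse step.

This is one step of the cycle, from a complex taken as already formed.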